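`N#CC[C:2]#[N+:1][S-:5].C[C:7](C)=[CH:3]C=O>>C[C:7]1(C)[C:2](CC#N)=[N:1][S:5][C@H:3]1C=O`

`C[C:2]#[N+:1][S-:5].C[C:7](C)=[CH:3]C=O>>C[C:2]1=[N:1][S:5][C@H:3](C=O)[C:7]1(C)C`

Read from left to right, both reactions drawn here are of one class: each is a 1,3-dipolar cycloaddition of a nitrile sulfide to an alkene.

The cyanomethyl member and the methyl member share one alkene partner, an unsaturated aldehyde in which C7 carries two methyl groups and C3 carries one hydrogen and the formyl group, with C7 and C3 joined by a double bond. They also share the reacting chain of the nitrile sulfide: C2 is triply bonded to N1, and N1 is bonded to S5, with a formal positive charge on N1 and a formal negative charge on S5. In both reactions two bonds form, C2-C7 and S5-C3. C2-N1 drops to a double bond and C7-C3 drops to a single bond, and the formyl group stays out of the bond changes as drawn. The one group that is changed sits directly on C2, an atom of a forming bond: the cyanomethyl member has a methylene group there that bears a cyano group, and the methyl member has a methyl group. Each product is a neutral five-membered ring of C2, N1, S5, C3 and C7, with a double bond between C2 and N1 and with C3 as a stereocentre. It keeps the cyanomethyl or the methyl group on C2, the two methyl groups on C7 and the formyl group on C3.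

Each structure is the one optimised at B3LYP-D3(BJ)/def2-SVP, whatever the level of its energy; a barrier means, for both members, the height above the separated molecules; all barriers here are electronic energies in the gas phase; gaps of 1.0 kcal/mol or less are left uncalled.

For the cyanomethyl member the barrier at B3LYP-D3(BJ)/def2-SVP is 2.6 kcal/mol, for the methyl member it is 5.8 kcal/mol; the cyanomethyl member's is the lower by 3.2 kcal/mol.

The barriers at B3LYP-D3(BJ)/def2-TZVP are 5.0 kcal/mol for the cyanomethyl member and 8.3 kcal/mol for the methyl member; between the two lies a gap of 3.3 kcal/mol, the cyanomethyl member being the lower.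

Going from B3LYP-D3(BJ)/def2-SVP to B3LYP-D3(BJ)/def2-TZVP, the barrier of the cyanomethyl member moves by +2.4 kcal/mol, that of the methyl member by +2.5 kcal/mol; the methyl member's barrier less the cyanomethyl member's makes a gap of +3.2 kcal/mol before the change and of +3.3 kcal/mol after, a move of 0.1 kcal/mol.

Among 522 counted pairs that 364 reactions of the class form, a single barrier moves by a median of 2.7 kcal/mol, the gap of a pair by a median of 0.4 kcal/mol, signs left aside; eight of ten gaps keep within 0.8 kcal/mol; among the 284 pairs with a called gap at B3LYP-D3(BJ)/def2-SVP the order is the same at B3LYP-D3(BJ)/def2-TZVP for 254, the other way round for none and too close to call for 30; this pair is one of those counted.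

With a further pair of the class in view, the estimate of the gap at B3LYP-D3(BJ)/def2-TZVP is the gap at B3LYP-D3(BJ)/def2-SVP, to within 0.8 kcal/mol in eight cases of ten; the barriers themselves move at least twice as far: 2.7 kcal/mol in the median against 0.4 kcal/mol; none of these numbers says how accurate either level is.

The gap of this pair moves by 0.1 kcal/mol, which lies within the 0.8 kcal/mol of eight in ten; the pair's order holds: the cyanomethyl member has the lower barrier at B3LYP-D3(BJ)/def2-SVP and at B3LYP-D3(BJ)/def2-TZVP.

How often such an estimate holds was counted on some computed cases of the class; for further cases it may hold less often.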